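The question is which bonds change in `CO[C:6]1=[CH:8][C@@H:2](OC(C)(C)C)[C:7]1=O>>CO[C:6](/[CH:8]=[CH:2]/OC(C)(C)C)=[C:7]=O` and how high the barrier of this step stands.

The reactant is a four-membered ring of carbon atoms, linked in the sequence C6, C8, C2, C7, with C7 joined back to C6. C6 carries the methoxy group and is doubly bonded to C8, which carries one hydrogen. C2 is the saturated ring carbon: it carries one hydrogen and the tert-butoxy group, and it is the stereocentre of the molecule. C7 is the carbonyl carbon and has no substituent apart from its oxygen. The two ether oxygens thus sit on C6 and C2, two ring carbons that are not bonded to each other, and each of these two carbons is a neighbour of C7 and of C8.

The product is an open chain, and setting it beside the ring tells what must happen. C2 and C7 have no bond between them in the product, so C7-C2 breaks. One bond breaks and none forms. C7 stays on C6 and keeps its oxygen, and C7-C6 rises to a double bond, which gives the ketene unit of the product. C6-C8 drops to a single bond. C8-C2 rises to a double bond, drawn trans, and C2 is no longer a stereocentre. Two bonding pairs shift around the ring: the pair of C7-C2 ends up between C8 and C2, and the second pair of the ring's double bond ends up between C6 and C7.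

Energies are electronic, at B3LYP-D3(BJ)/def2-SVP; the barrier is counted from the minimum at the reactant end of the path; each number in a solvent rests on single points at the gas-phase geometries and is set against the gas phase; 0.5 kcal/mol or less counts as about the same. In the calculation, the opening of the four-membered ring has a barrier of 24.6 kcal/mol in the gas phase. For acetonitrile, the conductor-like model raises the barrier by 0.3 kcal/mol; SMD raises it by 0.5 kcal/mol: both count as about the same as in the gas phase. The methoxy group stays on C6 in the product, next to the ketene unit. For toluene, the conductor-like model raises the barrier by 0.2 kcal/mol; SMD raises it by 0.4 kcal/mol: both count as about the same as in the gas phase. The tert-butoxy group stays on C2, at the far end of the chain as drawn. In the conductor-like model the barrier comes out about the same in acetonitrile and in toluene: 0.1 kcal/mol apart. Charges are IAO charges. The labelled atoms are the four ring carbons of the reactant as drawn, C6, C8, C2 and C7, and at them C7-C2 breaks, C7-C6 rises to a double bond, C8-C2 rises to a double bond and C6-C8 drops to a single bond. At the transition state the labelled atoms bear 0.12 e less charge, signs aside, than at the reactant end of the path. Take 100 steps computed alike whose labelled atoms bear over 0.10 e less charge, signs aside, at the transition state: acetonitrile in the conductor-like model lowers the barrier in 31 of them, leaves it about the same in 36 and raises it in 33; this step is among the 36 with about the same barrier; in SMD acetonitrile leaves this step's barrier about the same.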